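`CC/[CH:7]=[CH:4]/[C:6](C)=[CH2:3].C[C:5]#[C:1]C#N>>CC[C@H:7]1[CH:4]=[C:6](C)[CH2:3][C:5](C)=[C:1]1C#N`

`C[C:6](=[CH2:3])/[CH:4]=[CH:7]/Cl.C[C:5]#[C:1]C#N>>C[C:6]1=[CH:4][C@H:7](Cl)[C:1](C#N)=[C:5](C)[CH2:3]1`

The two reactions drawn here belong to one class: read from left to right, each is a Diels-Alder reaction with an alkyne as the dienophile.

What stays the same in the ethyl member and the chloro member is the alkyne, whose triple bond C5-C1 carries a methyl group on C5 and a cyano group on C1, and the skeleton of the diene: a terminal methylene carbon C3 double-bonded to C6, which bears a methyl group, then a single bond from C6 to C4, and a double bond C4-C7. In both reactions two new bonds form, C3-C5 and C7-C1, and no bond breaks. C3-C6 and C4-C7 each drop to a single bond, C6-C4 rises to a double bond, and C5-C1 is left as a double bond. The one group that is changed sits on C7: an ethyl group in the ethyl member, a chloro group in the chloro member. C7 is a terminus of the diene and one of the atoms that gains a bond, which places the group directly on a reacting atom. Each product is a six-membered carbocycle with ring atoms C3, C6, C4, C7, C1 and C5. It keeps the methyl groups on C6 and C5 and the cyano group on C1, and C7, now a stereocentre with one hydrogen, holds the ethyl or chloro group.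

The kind of energy and the level stay the same throughout: electronic energy, at B3LYP-D3(BJ)/def2-SVP; two barriers that lie 1.0 kcal/mol or less apart count as too close to call; the geometries come from the gas phase for both media; either member's barrier starts from the separated molecules. For the ethyl member the barrier in the gas phase is 14.5 kcal/mol, for the chloro member it is 17.0 kcal/mol: the two lie 2.5 kcal/mol apart, and the ethyl member has the lower barrier. The barriers in a conductor-like polarizable continuum model of acetonitrile are 14.2 kcal/mol for the ethyl member and 15.9 kcal/mol for the chloro member; the gap is 1.7 kcal/mol, and the lower barrier is the ethyl member's. Set against the gas phase, the conductor-like model of acetonitrile moves the ethyl member's barrier by -0.3 kcal/mol and the chloro member's by -1.1 kcal/mol; taken as the chloro member's barrier less the ethyl member's, the gap is +2.5 kcal/mol in the gas phase and +1.7 kcal/mol in the conductor-like model of acetonitrile, a move of 0.8 kcal/mol. For the 195 pairs counted in this class, which 214 reactions make up, a gap moves by 0.5 kcal/mol in the median where a barrier moves by 0.7 kcal/mol (sizes alone), and by 0.9 kcal/mol or less in eight pairs of ten; 122 of the pairs have a gap that is called in the gas phase: in the conductor-like model of acetonitrile the order is kept in 108 of these, turned round in none and too close to call in 14; this pair is one of those counted. When a further pair of the class is taken up, the gap in the gas phase stands for the gap in the conductor-like model of acetonitrile, give or take 0.9 kcal/mol in eight cases of ten; a single barrier moves further, though by less than twice as much: 0.7 kcal/mol in the median against 0.5 kcal/mol; what is counted is what the change of medium does to a pair's gap, not the error of the continuum model. The gap of this pair moves by 0.8 kcal/mol, which lies within the 0.9 kcal/mol that covers eight cases of ten; the pair's order holds: the ethyl member has the lower barrier in the gas phase and in the conductor-like model of acetonitrile.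

How often such an estimate holds was counted on some computed cases of the class; for further cases it may hold less often.

Outside that comparison, on the same geometries, the more reliable ωB97M-V/def2-TZVP gives gas-phase barriers of 22.2 kcal/mol for the ethyl member and 24.1 kcal/mol for the chloro member.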